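Of the bonds to be made and broken in `C[C@@:1]12[CH:10]=[CH:7][C@@H:3]([O:2][C:9]1=O)[CH:11]=[C:5]2C(F)(F)F>>C[c:1]1[cH:10][cH:7][cH:3][cH:11][c:5]1C(F)(F)F.O=[C:9]=[O:2]`, the drawing has none made and two broken, C1-C9 and C3-O2. The step drawn here, read from left to right, is a retro-Diels-Alder loss of carbon dioxide from the bicyclic adduct of a 2-pyrone and an alkyne. In the reactant, C1 and C3 are the bridgeheads, joined by three bridges of two atoms each. C1 bears a methyl group and C3 a hydrogen. One bridge is the carbon-carbon double bond C10-C7, with C10 attached to C1 and C7 attached to C3. A second is the carbon-carbon double bond C5-C11, with C5 attached to C1 and bearing the trifluoromethyl group, and C11 attached to C3 and bearing hydrogen. The third is the lactone bridge, with C9 attached to C1 and carrying a carbonyl oxygen, and O2 attached to C3. This third bridge leaves as carbon dioxide, in which O2-C9 rises to a double bond. New in the other product is a benzene ring of C1, C10, C7, C3, C11 and C5, with C3 bearing hydrogen, and with C1 and C5 as neighbouring ring atoms bearing the methyl and trifluoromethyl groups. Counted from the reactant at its lowest located minimum: electronic energies, gas phase, geometries from B3LYP-D3(BJ)/def2-SVP throughout. Between B3LYP-D3(BJ)/def2-SVP and B3LYP-D3(BJ)/def2-TZVP this step's barrier moves by -1.3 kcal/mol: from 14.9 kcal/mol to 13.6 kcal/mol. For that change the class's median is -1.6 kcal/mol over 357 steps computed alike; eight of ten lie between -2.0 kcal/mol and -1.3 kcal/mol; this step lies at the upper edge of that span. For a next step computed alike expect the barrier at B3LYP-D3(BJ)/def2-TZVP within 0.4 kcal/mol of its barrier at B3LYP-D3(BJ)/def2-SVP plus the class's median: in the class itself that held for eight of ten or more of the steps. Taken as it is, this step's barrier at B3LYP-D3(BJ)/def2-SVP misses the one at B3LYP-D3(BJ)/def2-TZVP by 1.3 kcal/mol; with the median added the sum reads 13.3 kcal/mol and misses by 0.3 kcal/mol: within the allowance. The 357 steps counted include this step.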